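Question: for the step `Fc1ccccc1[CH2:3][OH:5].C[C:2](CF)=[O:6]>>Fc1ccccc1[CH:3]=[O:5].C[C@@H:2](CF)[OH:6]`, how high is the barrier at each level of theory applied to a single set of optimised structures, and how far does each level's barrier lie from the barrier at the level of those structures?

H3-C2 and H5-O6 form, while H3-C3 and O5-H5 break. Those four changes account for every hydrogen that moves. H3 travels from carbon to carbon, and H5 travels from oxygen to oxygen. C3-O5 rises to a double bond, and C2-O6 drops to a single bond. On the left, C3 carries the aromatic ring, whose fluorine stands on the ring carbon next to the one bearing C3. C2 carries a methyl group and a fluoromethyl group. On the right, the primary alcohol has become an aldehyde and the ketone has become a secondary alcohol. As drawn, from left to right, this step is an uncatalysed transfer of two hydrogens from an alcohol to a carbonyl group.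

The saddle point and the minima on both sides were optimised at B3LYP-D3(BJ)/def2-SVP, and each other level is a single point on those structures. Three questions are open. How high is the barrier at each level? What reaction energy does each level assign to the step? How far does each single-point barrier lie from the barrier at the level of the geometry?

The setting, unless another is named: electronic energy, B3LYP-D3(BJ)/def2-SVP, the gas phase, with a barrier measured from the separated molecules. The starting value for this hydrogen transfer is a barrier of 17.0 kcal/mol in electronic energy above the separated molecules at B3LYP-D3(BJ)/def2-SVP in the gas phase. The first single point gives a barrier of 19.7 kcal/mol in electronic energy above the separated molecules at PBE0-D3(BJ)/def2-TZVP//B3LYP-D3(BJ)/def2-SVP in the gas phase. Next comes a barrier of 25.7 kcal/mol in electronic energy above the separated molecules at M06-2X/6-311+G(d,p)//B3LYP-D3(BJ)/def2-SVP in the gas phase. The remaining single point yields a barrier of 25.7 kcal/mol in electronic energy above the separated molecules at ωB97X-D/6-311+G(d,p)//B3LYP-D3(BJ)/def2-SVP in the gas phase.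

Now the two ends of the step, taken through the levels in the same sequence. The calculation assigns the conversion of the alcohol and ketone into the aldehyde and new alcohol a reaction energy that comes to -2.4 kcal/mol in electronic energy between the separate, relaxed molecules of the two sides at B3LYP-D3(BJ)/def2-SVP in the gas phase. The first single point yields a reaction energy that comes to -1.4 kcal/mol in electronic energy between the separate, relaxed molecules of the two sides at PBE0-D3(BJ)/def2-TZVP//B3LYP-D3(BJ)/def2-SVP in the gas phase. Next comes a reaction energy that comes to -1.4 kcal/mol in electronic energy between the separate, relaxed molecules of the two sides at M06-2X/6-311+G(d,p)//B3LYP-D3(BJ)/def2-SVP in the gas phase. The remaining single point gives a reaction energy that comes to -1.1 kcal/mol in electronic energy between the separate, relaxed molecules of the two sides at ωB97X-D/6-311+G(d,p)//B3LYP-D3(BJ)/def2-SVP in the gas phase.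

That leaves the distance of each single-point barrier from the barrier at the level of the geometry. Going from B3LYP-D3(BJ)/def2-SVP to PBE0-D3(BJ)/def2-TZVP//B3LYP-D3(BJ)/def2-SVP, in electronic energy in the gas phase, raises the barrier, counted from the separated molecules, by 2.7 kcal/mol. Next, going from B3LYP-D3(BJ)/def2-SVP to M06-2X/6-311+G(d,p)//B3LYP-D3(BJ)/def2-SVP, in electronic energy in the gas phase, raises the barrier, counted from the separated molecules, by 8.7 kcal/mol. Finally, going from B3LYP-D3(BJ)/def2-SVP to ωB97X-D/6-311+G(d,p)//B3LYP-D3(BJ)/def2-SVP, in electronic energy in the gas phase, raises the barrier, counted from the separated molecules, by 8.7 kcal/mol.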